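Which groups sit on or next to the reacting atoms of this step? Drawn with its labels, the step is `Br[C:6]([CH:7]=[CH2:9])=[CH2:5].O=[N+]([O-])[CH:3]=[CH2:4]>>O=[N+]([O-])[C@H:3]1[CH2:9][CH:7]=[C:6](Br)[CH2:5][CH2:4]1`.

The step drawn here, read from left to right, is a Diels-Alder reaction.

What does the diene carry? The diene, `Br[C:6]([CH:7]=[CH2:9])=[CH2:5]`, is a chain of four carbons, C5, C6, C7 and C9. C6-C5 and C9-C7 are its double bonds, and the single bond C7-C6 links them. Bromine sits on C6, an inner carbon of the chain, and C7 bears one hydrogen. C5 and C9 are the methylene ends.

What does its partner carry? The partner, `O=[N+]([O-])[CH:3]=[CH2:4]`, is nitroethene, with the double bond C3-C4. The nitro group and one hydrogen sit on C3, and C4 is a methylene end.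

Which atoms join? Two bonds form. In C9-C3, a new bond, the methylene end on C7 meets the carbon with the nitro group. In C5-C4, the other new bond, the methylene end on the bromine-bearing C6 meets the methylene end of nitroethene.

What becomes of the old bonds? C9-C7, C6-C5 and C3-C4 each drop to a single bond, and C7-C6 rises to a double bond. No bond breaks.

What shape do the reacting atoms take at the saddle point? C3, C4, C5, C6, C7 and C9 form a ring of six atoms there, and the transition state is exo.

What is new in the product? The product, `O=[N+]([O-])[C@H:3]1[CH2:9][CH:7]=[C:6](Br)[CH2:5][CH2:4]1`, has a six-membered carbon ring, with C7-C6 as its double bond. Bromine stays on C6, and C3, across the ring from C6, bears the nitro group and one hydrogen.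

On geometries from B3LYP-D3(BJ)/def2-SVP throughout: electronic energies in the gas phase, with barriers from the separated molecules.

+3.5 kcal/mol: by so much this step's barrier moves from B3LYP-D3(BJ)/def2-SVP, 7.9 kcal/mol, to B3LYP-D3(BJ)/def2-TZVP, 11.4 kcal/mol.

Its class, 3,831 steps computed alike, has a median of +4.1 kcal/mol for that change, with eight of ten from +3.3 kcal/mol to +5.1 kcal/mol: this step lies inside that span.

Add the class's median to a barrier at B3LYP-D3(BJ)/def2-SVP: in eight of ten or more of these steps the sum lay within 1.0 kcal/mol of the barrier at B3LYP-D3(BJ)/def2-TZVP; on a next step of the class allow for as much.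

For this step the sum is 12.0 kcal/mol and the barrier at B3LYP-D3(BJ)/def2-TZVP 11.4 kcal/mol: 0.6 kcal/mol apart, within the allowance.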